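`C[C:2](N[NH:7][CH2:4]O)=[O:8]`

Before any energy is believed, the bonds have to be settled. C4-O8 forms and C4-N7 breaks. Nothing further is made or cut in the drawing `C[C:2](N[NH:7][CH2:4]O)=[O:8]>>C/[C:2](=[NH+]/[NH-:7])[O:8][CH2:4]O`. In the reactant `C[C:2](=[O:8])N[NH:7][CH2:4]O` the methylene carbon C4 carries a hydroxyl group and is bonded to N7, while O8 is the carbonyl oxygen on C2. In the product `C/[C:2](=[NH+]/[NH-:7])[O:8][CH2:4]O` that same carbon C4 hangs on O8, C2-O8 drops to a single bond, the bond from C2 to nitrogen rises to a double bond, and the drawing now shows a formal negative charge on N7 next to a formal positive charge on the neighbouring nitrogen. The hydroxymethyl group has moved from nitrogen to oxygen, and a neutral molecule without formal charges has become one with two of them.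

What has to be known next? How high is the saddle point, what does the product cost, and how does each number depend on the level that supplies it? A convention comes before any answer: unless something else is named, an energy here is an electronic energy at B3LYP-D3(BJ)/def2-SVP in the gas phase, and a barrier is counted from the minimum at the reactant end of the path.

At the level that found the structures, the calculation gives a barrier of 67.5 kcal/mol in electronic energy above the minimum at the reactant end of the path at B3LYP-D3(BJ)/def2-SVP in the gas phase. The product end of the same path lies at a reaction energy of 44.0 kcal/mol in electronic energy between the minima at the two ends of the path at B3LYP-D3(BJ)/def2-SVP in the gas phase.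

How does the dispersion term enter this number? With the term left out, the computed values are a barrier of 68.7 kcal/mol in electronic energy above the minimum at the reactant end of the path at B3LYP/def2-SVP//B3LYP-D3(BJ)/def2-SVP in the gas phase and a reaction energy of 44.7 kcal/mol in electronic energy between the minima at the two ends of the path at B3LYP/def2-SVP//B3LYP-D3(BJ)/def2-SVP in the gas phase. Stated as a difference, at B3LYP-D3(BJ)/def2-SVP, in electronic energy, the D3(BJ) dispersion term lowers the barrier, counted from the minimum at the reactant end of the path, by 1.2 kcal/mol.

What does a single point at the next named level say? It returns a barrier of 75.7 kcal/mol in electronic energy above the minimum at the reactant end of the path at M06-2X/def2-TZVP//B3LYP-D3(BJ)/def2-SVP in the gas phase. For the product it returns a reaction energy of 46.1 kcal/mol in electronic energy between the minima at the two ends of the path at M06-2X/def2-TZVP//B3LYP-D3(BJ)/def2-SVP in the gas phase. Against the level of the geometry, in electronic energy in the gas phase, the change from B3LYP-D3(BJ)/def2-SVP to M06-2X/def2-TZVP//B3LYP-D3(BJ)/def2-SVP raises the barrier, counted from the minimum at the reactant end of the path, by 8.2 kcal/mol.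

One level remains to be asked. Its answer for the saddle point is a barrier of 74.2 kcal/mol in electronic energy above the minimum at the reactant end of the path at ωB97M-V/def2-TZVP//B3LYP-D3(BJ)/def2-SVP in the gas phase. Its answer for the product is a reaction energy of 48.4 kcal/mol in electronic energy between the minima at the two ends of the path at ωB97M-V/def2-TZVP//B3LYP-D3(BJ)/def2-SVP in the gas phase. Set beside the starting value, in electronic energy in the gas phase, the change from B3LYP-D3(BJ)/def2-SVP to ωB97M-V/def2-TZVP//B3LYP-D3(BJ)/def2-SVP raises the barrier, counted from the minimum at the reactant end of the path, by 6.7 kcal/mol.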